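Start from the drawing, with the reacting atoms labelled: `N#CC[N:2]=[N+:5]=[N-:7].C[C:1]#[CH:6]>>C[c:1]1[n:7][n:5][n:2](CC#N)[cH:6]1`. As drawn, from left to right, this step is a 1,3-dipolar cycloaddition of an azide to an alkyne. On the left stand two small molecules. The azide `N#CC[N:2]=[N+:5]=[N-:7]` carries a cyanomethyl group on N2, a methylene carrying a cyano group; its nitrogen chain runs on through N5, formally positive, to N7, formally negative. The alkyne is propyne, `[CH:6]#[C:1]C`: C1 bears the methyl group and C6 bears the terminal hydrogen. On the right stands one molecule, `C[c:1]1[cH:6][n:2](CC#N)[n:5][n:7]1`, a triazole drawn without formal charges. Its ring is five-membered, with three nitrogens and two carbons. Two bonds are new, N2-C6 and N7-C1. No bond is gone outright. C6-C1, a triple bond in propyne, and N5-N7 are both ring bonds in the product. In the ring, C6 with its hydrogen stands between N2, bearing the cyanomethyl group, and C1, bearing the methyl group. A reaction energy here is the product side's energy less the reactant side's, taken between the separate, relaxed molecules of the two sides; everything here is at B3LYP-D3(BJ)/def2-SVP in the gas phase, the geometries and harmonic frequencies too; in this class two molecules become one; 298.15 K, every species an ideal gas at 1 atm. The correction of this step is +16.8 kcal/mol: its reaction energy is -73.3 kcal/mol in electronic energy and -56.5 kcal/mol in free energy. The entropy term alone comes to +13.1 kcal/mol: the product is one molecule where two moved and turned freely, and that motion is now vibration; beside the entropy term stands +3.7 kcal/mol of zero-point energy and thermal enthalpy. Leaving the class aside and counting all 22,021 computed steps in which two molecules become one, none larger than 28 non-hydrogen atoms, the median of the corrections is +18.1 kcal/mol and four in five fall between +16.1 kcal/mol and +19.7 kcal/mol; for a step whose class is not counted, that gives: electronic reaction energy plus 18.1 kcal/mol, margin 2.0 kcal/mol. That count is mostly of cycloadditions, though, and a whole class of any kind can lie outside its margin, often at about 15 kcal/mol. Counting this class alone, 427 steps give a median correction of +18.3 kcal/mol, four in five between +16.9 kcal/mol and +19.8 kcal/mol; this step's own correction lies under that range. To estimate the reaction energy in free energy of a further step of this class, add 18.3 kcal/mol to its electronic reaction energy and allow 1.5 kcal/mol, as far as that range reaches from the median; both margins are on the correction between the two kinds of energy, neither on the level's own error. On this step, by the count of molecules alone, -73.3 kcal/mol plus 18.1 kcal/mol gives -55.2 kcal/mol, 1.3 kcal/mol from the computed -56.5 kcal/mol: inside the count's margin of 2.0 kcal/mol. With the class's median instead, -73.3 kcal/mol plus 18.3 kcal/mol makes -55.0 kcal/mol, 1.5 kcal/mol away from the computed -56.5 kcal/mol, inside the class's margin of 1.5 kcal/mol; on this step the rule by the count of molecules is the closer of the two; since the class's margin is the longer side of the class's range, a step beyond the end nearer the median can still lie inside that margin.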